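`NC(N)=NC(c1n[c:2](c(nc1N)NC(C)(C)C)[Cl:7])=O.[NH2:6]CCC`

Two bonds concern you today, C2-N6 and C2-Cl7, and here they are in the reaction: `NC(N)=NC(c1n[c:2](c(nc1N)NC(C)(C)C)[Cl:7])=O.[NH2:6]CCC>>c1(C(N=C(N)N)=O)n[c:2](c(nc1N)NC(C)(C)C)[NH2+:6]CCC.[Cl-:7]`. C2-N6 forms and C2-Cl7 breaks. As drawn, the step is an attack by a neutral amine on a heteroaryl carbon that bears chlorine. The substrate has a six-membered ring with two ring nitrogens. C2 sits between one of those nitrogens and the carbon bearing the tert-butylamino group, and N6 is the nitrogen of the propylamine. In the product N6 carries a formal positive charge and Cl7 a formal negative one.

Now, what is "the barrier" of this step? One saddle point can be quoted with several numbers, all correct. Which kind of energy do you mean? Counted from where?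

Let us fix the convention: values are gas-phase electronic energy, measured from the separated molecules, save where noted. Behind energies and structures stands the neural network potential OrbMol v2. How high is it, then? The saddle point carries a 30.0 kcal/mol barrier, in electronic energy, above the separated molecules. The path was traced from a single initial conformer.

Next, the kind of energy. What does free energy do here? The low modes get their own treatment: after Grimme, each vibration's entropy lies between that of a harmonic oscillator and that of a free rotor, closer to the rotor the softer the vibration, while zero-point energy and enthalpy stay harmonic. Free energy (298 K, 1 atm, low modes after Grimme) in place of electronic energy lifts the barrier counted from the separated molecules by 14.7 kcal/mol. You now have a 44.7 kcal/mol barrier, in free energy, above the separated molecules.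

Now the other question: from where do you count? Two partners give you two zeros, the separate molecules or the two partners held as one minimum. Counting from the two partners' complex instead of the isolated molecules adds 6.3 kcal/mol to the electronic barrier. The saddle point then carries a 36.3 kcal/mol barrier, in electronic energy, above the partners' complex. In free energy you get a 38.5 kcal/mol barrier, in free energy, above the complex of both partners.

Where does the step go? It has a -13.7 kcal/mol reaction energy, in electronic energy, between the path's two minima, with the products still together as an ion pair (counted from the reactants' complex, not from the isolated molecules). The potential approximates ωB97M-V/def2-TZVPD. To match DFT on like steps, the energy of the saddle point was lowered by three tenths of a kcal/mol.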